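`CC[C:5]#[N+:6][N-:7]C.c1ccc([C:2]#[CH:4])nc1>>CC[c:5]1[n:6][n:7](C)[cH:4][c:2]1-c1ccccn1`

`CC[C:5]#[N+:6][N-:7]C.O=[N+]([O-])c1ccc([C:2]#[CH:4])cc1>>CC[c:5]1[n:6][n:7](C)[cH:4][c:2]1-c1ccc([N+](=O)[O-])cc1`

Taken from left to right as drawn, each of the two reactions is a 1,3-dipolar cycloaddition of a nitrile imine to an alkyne.

Both reactions have the same nitrile imine on the left-hand side, `CC[C:5]#[N+:6][N-:7]C`: the atoms C5, N6 and N7 form a chain, with an ethyl group on C5, a methyl group on N7 and a triple bond between C5 and N6. Beside it stands a terminal alkyne, with a triple bond between C2 and C4 and a hydrogen on C4. In the 2-pyridyl member this alkyne is `C#Cc1ccccn1`, and in the 4-nitrophenyl member it is `C#Cc1ccc([N+](=O)[O-])cc1`. The right-hand side of each reaction is a single molecule built on a five-membered ring: `CCc1nn(C)cc1-c1ccccn1` for the 2-pyridyl member and `CCc1nn(C)cc1-c1ccc([N+](=O)[O-])cc1` for the 4-nitrophenyl member.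

The ring runs through C5, N6, N7, C4 and C2. Two bonds are new on the right-hand side: C5-C2 forms between the ethyl-bearing carbon and the substituted alkyne carbon, and N7-C4 forms between the methyl-bearing nitrogen and the terminal alkyne carbon. Both triple bonds of the left-hand side are gone, and the atoms of each pair stay joined as neighbours in the ring.

The one group that is changed is the group on C2: a 2-pyridyl ring in one member and a 4-nitrophenyl ring in the other. On both sides of each reaction it sits directly on C2, an atom whose bonds change. In the 2-pyridyl member, the ring nitrogen of the group stands two bonds from C2. In the 4-nitrophenyl member, the nitro group stands further off, on the ring carbon opposite the one bonded to C2.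

Lower means further towards the negative; at 1.0 kcal/mol or less apart, two reaction energies are too close to call; what is compared throughout is the reaction energy at B3LYP-D3(BJ)/def2-SVP in the gas phase; reactants and products keep the structures optimised at B3LYP-D3(BJ)/def2-SVP, where their harmonic frequencies are computed as well; a reaction energy is, for both members, the difference between the separate, relaxed molecules of the two sides, left-hand side subtracted from right-hand side; the conditions behind a free energy are an ideal gas at 1 atm for each molecule, and 298.15 K; a product that is one molecule has less free motion than the two reactants had, and only the free energy counts that loss of entropy.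

In electronic energy the 2-pyridyl member shows a reaction energy of -115.6 kcal/mol, the 4-nitrophenyl member one of -112.2 kcal/mol; the difference comes to 3.4 kcal/mol, and the lower value belongs to the 2-pyridyl member.

In free energy the reaction energy of the 2-pyridyl member is -95.5 kcal/mol and that of the 4-nitrophenyl member -92.2 kcal/mol; the 2-pyridyl member's reaction energy is the lower of the two, by 3.3 kcal/mol.

On paper, the 4-nitrophenyl member's reaction forwards and the 2-pyridyl member's backwards add up to an exchange, whose energy is the 4-nitrophenyl member's reaction energy less the 2-pyridyl member's.

On going from electronic energy to free energy the reaction energy of the 2-pyridyl member shifts by +20.1 kcal/mol, the one of the 4-nitrophenyl member by +20.0 kcal/mol; the difference was +3.4 kcal/mol and becomes +3.3 kcal/mol: a change of 0.1 kcal/mol.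

In this class, where 190 pairs of 199 reactions are counted, this change of the kind of energy shifts a reaction energy by 19.4 kcal/mol and the difference within a pair by 0.5 kcal/mol, median sizes; in eight pairs out of ten the difference changes by at most 1.0 kcal/mol; of 136 pairs with a lower member in electronic energy, that member is still the lower in free energy in 130, the other one in 1, and the call is too close in 5; this pair is one of the pairs counted for the class.

In the case of one more pair from this class, carry the difference in electronic energy over unchanged; eight times out of ten the difference in free energy lies within 1.0 kcal/mol of that; in 130 of the 136 ranked pairs the lower member stays the same; a difference changes by 0.5 kcal/mol in the median, a reaction energy on its own shifts by 19.4 kcal/mol: at least twice as much; the accuracy of the harmonic treatment is not what these counts test.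

The rule, applied to this pair, misses by 0.1 kcal/mol, within the 1.0 kcal/mol allowed; and the 2-pyridyl member keeps the lower reaction energy from electronic energy to free energy.

How often such an estimate holds was counted on some computed cases of the class; for further cases it may hold less often.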